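Two paths leave one molecule, `CC(=O)O[C@@H]1C(=O)C=C1C`, and they end in two different alkenes. What can be read from the drawing before any calculation is consulted? The ring has four atoms, and it carries a carbonyl group, a double bond with a methyl group on one of its carbons, and an acetoxy group on the saturated ring carbon. Written with labels on the reacting atoms, the Z-alkene path is `CC(=O)O[C@@H:6]1[C:9](=O)[CH:1]=[C:5]1C>>CC(=O)O/[CH:6]=[C:5](/C)[CH:1]=[C:9]=O` and the E-alkene path is `CC(=O)O[C@@H:6]1[C:9](=O)[CH:1]=[C:5]1C>>CC(=O)O/[CH:6]=[C:5](\C)[CH:1]=[C:9]=O`.

What has to be known about the bonds? Both reactions list the same changes. C9-C6 breaks. C9-C1 rises to a double bond, C5-C6 rises to a double bond, and C1-C5 drops to a single bond. With C9-C6 broken, the four ring atoms are an open chain, running C6, C5, C1, C9, and C9 keeps its oxygen. C6 holds the acetoxy group and C5 holds the methyl group on both paths. The paths differ by name alone, in the arrangement at the C5-C6 double bond of the product: one is the Z-alkene, the other the E-alkene.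

Identical bond changes settle nothing about energy, and three questions stay open. How far has the ring opened at each transition state? How high is each barrier? And what differs between the two transition states?

The charges further on need a definition: bond orders are Wiberg bond orders in the IAO basis and charges are IAO charges, at B3LYP-D3(BJ)/def2-SVP.

Take the breaking bond on the Z-alkene path. The optimised saddle point has C9-C6 measuring 2.12 Å at the Z-alkene transition state. On the E-alkene path, the same question meets C9-C6 measuring 2.09 Å at the E-alkene transition state. A length by itself says how far apart two atoms are and nothing more. What has to be known is where each saddle point stands between reactant and product. The transition state is central in both paths.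

Now the heights, which no drawing can supply. For the energies, what follows is electronic energy at ωB97M-V/def2-TZVP on geometries from B3LYP-D3(BJ)/def2-SVP in the gas phase wherever nothing else is named, with each barrier counted from the reactant at its lowest located minimum. Set side by side, going from the E-alkene path to the Z-alkene path raises the barrier in electronic energy above the reactant at its lowest located minimum at ωB97M-V/def2-TZVP//B3LYP-D3(BJ)/def2-SVP in the gas phase by 11.5 kcal/mol, from 26.6 kcal/mol to 38.1 kcal/mol. And the fork itself? The E-alkene path is favoured over the Z-alkene path, of the paths computed.

A gap between two barriers invites a search for its source, and a sceptic begins with what can be checked. The atoms to ask about are the two ends of the breaking bond, C9 and C6. Does C6 carry a different charge at the two saddle points? The charge on C6 at the E-alkene transition state, -0.05 e, and that at the Z-alkene transition state, -0.06 e, are about the same. And the other end? For C9 the calculation has a charge of 0.40 e on C9 at the Z-alkene transition state and a charge of 0.38 e on C9 at the E-alkene transition state.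

The two products remain to be examined. Both carry the same bonds as drawn, and only a number can tell their energies apart. How do the two reactions compare from end to end? The reaction energy in electronic energy between the separate, relaxed molecules of the two sides at ωB97M-V/def2-TZVP//B3LYP-D3(BJ)/def2-SVP in the gas phase on the E-alkene path, 0.5 kcal/mol, is higher than that on the Z-alkene path, -1.3 kcal/mol.

One check is left for the careful reader. What do the energies from the geometry optimisation itself give for the two barriers? The barrier in electronic energy above the reactant at its lowest located minimum at B3LYP-D3(BJ)/def2-SVP in the gas phase on the Z-alkene path, 34.5 kcal/mol, is higher than that on the E-alkene path, 22.8 kcal/mol.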